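Where between its two ends does the transition state of this step lie? The step as drawn is `C[C:3]1(C)[O:8][CH:5]=[C:7]1c1cc(F)cc(F)c1>>C[C:3](C)=[C:7](c1cc(F)cc(F)c1)[CH:5]=[O:8]`. The step drawn here, read from left to right, is a four-electron ring opening of a 2H-oxete.

On the left stands a four-membered ring of C3, O8, C5 and C7. C3, the carbon attached to the ring oxygen, bears two methyl groups. C7 bears a phenyl ring with fluorine at both meta positions, and C5 bears one hydrogen. On the right the ring has opened: O8-C3 breaks, O8-C5 rises to a double bond, C7-C3 rises to a double bond, and C5-C7 drops to a single bond. The product is thus an open chain in which the new carbon-carbon double bond and the carbonyl group are joined through C5-C7.

The drawings leave several questions open. How far has the oxygen moved from C3 at the saddle point? Have the other ring bonds changed to the same degree as the one that breaks? Does charge gather on the departing oxygen or on C3? How high is the climb, and where does the step end?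

The distance comes out of the optimised structures as an O8-C3 distance of 1.50 Å at the reactant end of the path, against an O8-C3 distance of 2.09 Å at the transition state. For the bonding, the charges are IAO charges and the bond orders are of Wiberg's kind, in the IAO basis. In these terms, O8-C3 has made 59% of its change in bond order at the transition state, and the saddle point has O8-C3 with a bond order of 0.40. Around the ring, the same structure has O8-C5 with a bond order of 1.44, C5-C7 with a bond order of 1.41 and C7-C3 with a bond order of 1.14.

Turning to the charges, the oxygen carries a charge of -0.36 e on O8 at the reactant end of the path, beside a charge of -0.45 e on O8 at the transition state. The carbon it departs from carries a charge of 0.26 e on C3 at the reactant end of the path, beside a charge of 0.27 e on C3 at the transition state.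

The opening question now has its answer: this is a central transition state. As for the course of the change, along the path the bonds change in one stage.

That leaves the energy. Throughout, the level here is B3LYP-D3(BJ)/def2-SVP in the gas phase and the kind of energy electronic energy with zero-point energy, save where another is named; a barrier is measured from the minimum at the reactant end of the path. The ring opening has a 22.3 kcal/mol barrier in electronic energy with zero-point energy above the minimum at the reactant end of the path at B3LYP-D3(BJ)/def2-SVP in the gas phase. The step ends with a reaction energy of -19.2 kcal/mol in electronic energy with zero-point energy between the minima at the two ends of the path at B3LYP-D3(BJ)/def2-SVP in the gas phase.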